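A: Here is the ether `C=CCOc1ccccc1COC`, an allyl group on oxygen and a methoxymethyl group on the neighbouring ring carbon. The forecaster thought at once of a sigmatropic shift of the allyl group. With labels the step is `COC[c:3]1[c:1]([O:12][CH2:7][CH:8]=[CH2:11])[cH:13][cH:5][cH:4][cH:2]1>>COC[C:3]1=[CH:2][CH:4]=[CH:5][C@@H:13]([CH2:11][CH:8]=[CH2:7])[C:1]1=[O:12]`.

B: Read the bonds off for me.

A: O12-C7 breaks and C13-C11 forms. The product `[CH2:7]=[CH:8][CH2:11][C@@H:13]1[CH:5]=[CH:4][CH:2]=[C:3](COC)[C:1]1=[O:12]` has a carbonyl group at C1 and an allyl chain on C13, which now carries four single bonds. The six atoms O12, C7, C8, C11, C13 and C1 make up the ring of the transition state, a chair.

B: What did the forecaster make of the substituents?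

A: The forecaster reasoned that the methoxymethyl group on C3 would stay out of the event and offer no conjugative help. It reasoned that the plain allyl group would get no alkyl support, and that C13 with only hydrogen on it should be open to attack. The forecaster argued that giving up the benzene ring's stabilisation should cost more than an aliphatic case of the same shift would.

B: And the geometry?

A: The forecaster pictured a dissociative saddle point. The carbon-oxygen bond was expected to be stretched past its usual length, while the new carbon-carbon bond was expected to be still long. The forecaster judged the dienone to be about level with the ether or mildly above it, so it guessed a central transition state.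

B: Then the lengths. Where does the oxygen bond begin?

A: The optimised ether has O12-C7 at 1.43 Å at the reactant end of the path. At the saddle point the calculation finds O12-C7 at 2.13 Å at the transition state. For that bond, the forecast of 1.92 Å for O12-C7 is 0.21 Å shorter than the calculated value.

B: And the carbon end?

A: The same structure shows C13-C11 at 2.22 Å, on its way to C13-C11 at 1.57 Å at the product end of the path. The blind forecast of 2.25 Å for C13-C11 at the transition state is 0.03 Å longer than the calculated value and counts as a hit.

B: Lengths are one measure. How far have the bonds changed?

A: A convention to begin with: bond orders are Wiberg bond orders in the IAO basis and charges are IAO charges, at B3LYP-D3(BJ)/def2-SVP. By that measure O12-C7 has made 69% of its change in bond order at the transition state, and C13-C11 has made 38% of its change in bond order.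

B: What about the two as a pair?

A: On average the two forming and breaking bonds stand at 53% of their change in bond order. On the place of the saddle point, the blind forecast that the transition state would be central holds: the transition state is central.

B: Does the rest of the ring take part already?

A: The computed orders include a bond order of 1.44 for C1-O12 at the transition state and a bond order of 1.18 for C13-C1. Outside the chair, the carbocycle has a bond order of 1.57 for C5-C4.

B: Now the energies. On what footing?

A: Note that what follows is electronic energy at ωB97M-V/def2-TZVP on geometries from B3LYP-D3(BJ)/def2-SVP in the gas phase wherever nothing else is named, with each barrier counted from the minimum at the reactant end of the path. Between ether and dienone the calculation gives a 7.2 kcal/mol reaction energy in electronic energy between the minima at the two ends of the path at ωB97M-V/def2-TZVP//B3LYP-D3(BJ)/def2-SVP in the gas phase.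

B: How high is the climb, and does the functional matter?

A: One alternative functional returns a 37.6 kcal/mol barrier in electronic energy above the minimum at the reactant end of the path at M06-2X/def2-TZVP//B3LYP-D3(BJ)/def2-SVP in the gas phase. The reference treatment yields a 36.8 kcal/mol barrier in electronic energy above the minimum at the reactant end of the path at ωB97M-V/def2-TZVP//B3LYP-D3(BJ)/def2-SVP in the gas phase.

B: And against that figure?

A: As for the height, the blind forecast of 34.0 kcal/mol for the barrier in electronic energy above the minimum at the reactant end of the path at ωB97M-V/def2-TZVP//B3LYP-D3(BJ)/def2-SVP in the gas phase lies 2.8 kcal/mol under the calculated value.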